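Groups on the reacting atoms first, read off the drawing: `C[C:6]#[N+:2][N-:3][C:8](c1ccccc1F)=[CH2:4]>>C[C:6]1=[N:2][N:3]=[C:8](c2ccccc2F)[CH2:4]1`. C6 carries a methyl group, C8 carries a phenyl ring with a fluorine on its ortho carbon, and C4 is a bare methylene end with its two hydrogens. N2 and N3 carry no group at all: each is bonded to its two chain neighbours and nothing else. Without the labels, the reactant is `C=C([N-][N+]#CC)c1ccccc1F` and the product is `CC1=NN=C(c2ccccc2F)C1`.

As drawn, from left to right, this step is a 1,5-electrocyclisation of an N-vinyl nitrile imine.

Reactant, atom by atom. It is an open chain of five atoms, running C6, N2, N3, C8, C4, with the methyl group at one end and the aryl ring on the atom next to the other end. C6-N2 is drawn as a triple bond, N3-N2 and N3-C8 as single bonds, and C8-C4 as a double bond. N2 has a formal plus and N3 a formal minus, so both charges sit on the two nitrogens in the middle of the chain, and the molecule as a whole is neutral.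

Product, same way. It is a five-membered ring of three carbons and two adjacent nitrogens, drawn with no formal charges. Note to self: get the ring order right, since it is easy to misread. Going round, it runs C6, N2, N3, C8, C4 and back to C6.

Now the bookkeeping. The two chain ends join: C6-C4 forms, and that is the one new bond. C6-N2 drops from a triple to a double bond. C8-C4 drops to a single bond. N3-C8 rises to a double bond. N3-N2 is drawn single on both sides, so the drawing shows no change there. Nothing breaks as drawn: all four bonds of the chain survive in the ring.

The side groups stay put. The methyl group stays on C6 and the aryl ring stays on C8. Both hydrogens stay on C4, which ends up as the ring methylene between C6 and C8. Each ring nitrogen still carries no group.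

Next question for this step: how far along its path does the saddle point lie?

Energies are electronic, at B3LYP-D3(BJ)/def2-SVP in the gas phase, counted from the minimum at the reactant end of the path; how far a bond has come means the share made of its change in Wiberg bond order between the path's two ends. This step's barrier is 17.5 kcal/mol and its reaction energy -40.7 kcal/mol. The saddle point in numbers: C6-C4 2.40 Å (bond order 0.33). At the saddle point the forming bond has come 26% of its way; its class, 104 steps computed alike, has a median of 26%, with eight of ten from 25% to 28%: this step lies at that median. Cut in two at their median reaction energy, -39.9 kcal/mol, these steps stand so: the more downhill half has its saddle points at a median of 26%, the other half at 27%: within a point of each other: in this class the two halves do not part; this step is of the more downhill half. Three classes computed alike, in the order of their median reaction energies, each with that median and with the median of how far the bonds have come at its saddle points: this step's class, 104 steps: -39.9 kcal/mol, 26%; a 1,3-dipolar cycloaddition of a nitrone to an alkene, 399 steps: -20.2 kcal/mol, 39%; a four-electron ring opening of a 1-azetine, 330 steps: -6.0 kcal/mol, 47%. Within 2 points of the median of this step's class: there lie eight of ten or more of its steps, and so much a next step of the class has to allow for. With the geometries unchanged, a better level, ωB97M-V/def2-TZVP, gives this step a reaction energy of -50.3 kcal/mol. At ωB97M-V/def2-TZVP the median reaction energy for this step's class would be about -51 kcal/mol in place of -39.9 kcal/mol.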